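`CC[C@@]1(C(=O)OC)C[C@@H:6]2[CH:4]=[N:2][C@@:3]1(C)[N:1]=[N:5]2>>CC[C@@]1(C(=O)OC)C[CH:6]=[CH:4][N:2]=[C:3]1C.[N:5]#[N:1]`

`COC(=O)[C@]1(SC)C[C@@H:6]2[CH:4]=[N:2][C@@:3]1(C)[N:1]=[N:5]2>>COC(=O)[C@]1(SC)C[CH:6]=[CH:4][N:2]=[C:3]1C.[N:5]#[N:1]`

Each of the two reactions drawn here, read from left to right, is a retro-Diels-Alder loss of dinitrogen from the bridged adduct of an azine and an alkene or allene.

The ethyl member carries an ethyl group where the methylthio member carries a methylthio group, attached through carbon in one and through sulfur in the other. The rest of the two drawings is identical. Each reactant is a bicycle with bridgeheads C3 and C6, linked by three bridges of two atoms each. One bridge consists of N1 and N5, doubly bonded to each other, with N1 on C3 and N5 on C6. The second consists of N2 and C4, also doubly bonded to each other, with N2 on C3 and C4 on C6. The third consists of an unlabelled quaternary carbon on C3 and a methylene on C6. C3 also bears a methyl group. The quaternary carbon bears the ester group and the changed group, which places the changed group on an atom next to C3, a bridgehead at which a bond breaks; the methylene separates that quaternary carbon from C6. In both reactions, C3-N1 and N5-C6 break, and no bond forms between atoms that were unconnected. N1-N5 rises to a triple bond, C3-N2 and C6-C4 each rise to a double bond, and C4-N2 drops to a single bond. The products are dinitrogen and a monocyclic imine whose six-membered ring holds one nitrogen and two double bonds, with the ester group and the changed group still on the quaternary carbon.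

At 1.0 kcal/mol or less a gap counts as too close to call; one set of geometries, from B3LYP-D3(BJ)/def2-SVP, serves both levels; all barriers here are electronic energies in the gas phase; a barrier means, for both members, the height above the reactant at its lowest located minimum. At B3LYP/def2-SVP one finds a barrier of 6.9 kcal/mol for the ethyl member and of 5.5 kcal/mol for the methylthio member: the two lie 1.4 kcal/mol apart, and the methylthio member has the lower barrier. The barriers at B3LYP-D3(BJ)/def2-SVP are 7.3 kcal/mol for the ethyl member and 6.1 kcal/mol for the methylthio member; between the two lies a gap of 1.2 kcal/mol, the methylthio member being the lower. Set against B3LYP/def2-SVP, B3LYP-D3(BJ)/def2-SVP moves the ethyl member's barrier by +0.4 kcal/mol and the methylthio member's by +0.6 kcal/mol; the gap, the methylthio member's barrier less the ethyl member's, goes from -1.4 kcal/mol to -1.2 kcal/mol: a move of 0.2 kcal/mol. Across 416 counted pairs of 385 reactions in this class, a single barrier moves by a median of 0.3 kcal/mol, the gap of a pair by a median of 0.1 kcal/mol, signs left aside; eight of ten gaps stay within 0.3 kcal/mol; of the 70 pairs whose gap is called at B3LYP/def2-SVP, the order at B3LYP-D3(BJ)/def2-SVP is the same in 51, the reverse in none and too close to call in 19; this pair is one of those counted. If a further pair of this class is in question, take the gap at B3LYP/def2-SVP as the estimate of the gap at B3LYP-D3(BJ)/def2-SVP, usually to within 0.3 kcal/mol; a single barrier is another matter: its median move, 0.3 kcal/mol, is at least twice the gap's, 0.1 kcal/mol; these numbers leave aside how near either level comes to the truth. With 0.2 kcal/mol, the move of this pair's gap lies within the allowance of 0.3 kcal/mol; the pair's order holds: the methylthio member has the lower barrier at B3LYP/def2-SVP and at B3LYP-D3(BJ)/def2-SVP.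

How often such an estimate holds was counted on some computed cases of the class; for further cases it may hold less often.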